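A: Look at the left side of `CO[C@@H:3]1[C:9](=O)[CH:6]=[C:4]1c1ccc(C(C)=O)cc1>>CO/[CH:3]=[C:4](\c1ccc(C(C)=O)cc1)[CH:6]=[C:9]=O`: a four-membered ring in which C3 carries a methoxy group and a hydrogen, C9 is the carbonyl carbon, C6 carries a hydrogen, and C4 carries an aryl ring with an acetyl group para to C4.

B: What are the neighbours of C3 in that ring?

A: C3 is joined to C9 and to C4, and the ring double bond runs between C4 and C6. The methoxy group therefore stands next to the carbonyl carbon on one side and next to the aryl-bearing alkene carbon on the other.

B: And the right side?

A: An open chain with the same atoms, so the two structures are isomers. C3 and C9 are no longer bonded. C9 is now the central carbon of a ketene, doubly bonded to its oxygen and to C6, and C3 is an alkene carbon that still bears the methoxy group.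

B: Which bonds have to change on the way?

A: C9-C3 breaks, and it is the one bond that does. C4-C3 rises to a double bond. C6-C4 drops to a single bond. C9-C6 rises to a double bond.

B: C3 is a stereocentre on the left. What becomes of it?

A: The stereocentre is gone on the right, and the drawn C3-C4 double bond has the methoxy group cis to the aryl ring.

B: How high is this step?

A: Energies are electronic, at B3LYP-D3(BJ)/def2-SVP; the barrier is counted from the minimum at the reactant end of the path; each number in a solvent rests on single points at the gas-phase geometries and is set against the gas phase; 0.5 kcal/mol or less counts as about the same. The calculation finds a barrier of 21.8 kcal/mol in the gas phase for this opening of the ring.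

B: That saddle point connects the ring with the open chain.

A: In the conductor-like model acetonitrile raises the barrier by 0.8 kcal/mol and toluene raises it by 0.4 kcal/mol: the second counts as about the same as in the gas phase.

B: In SMD acetonitrile raises the barrier by 1.1 kcal/mol and toluene raises it by 0.8 kcal/mol.

A: For each solvent the two continuum models, the conductor-like one and SMD, give barriers within 0.5 kcal/mol of each other.

B: C9 keeps its oxygen on both sides as drawn.

A: The charges are IAO charges.

B: The labelled atoms are C3 with the methoxy group, C4 with the aryl ring, C6 with its hydrogen and the carbonyl carbon C9, and at them C9-C3 breaks, C4-C3 and C9-C6 rise to double bonds, and C6-C4 drops to a single bond.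

A: At the transition state the labelled atoms bear about as much charge, signs aside, as at the reactant end of the path. Take 100 steps computed alike whose labelled atoms bear about as much charge, signs aside, at the transition state: acetonitrile in the conductor-like model lowers the barrier in 46 of them, leaves it about the same in 36 and raises it in 18; this step is among the 18 with the higher barrier; in SMD acetonitrile raises this step's barrier.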